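Which way round does this nitrone add to this alkene, and what barrier does each way have?

Start with the two molecules as drawn. The dipole is `COC(=O)C[N+:6](=[CH2:8])[O-:7]`. C8 is an unsubstituted methylene end, doubly bonded to N6. O7 carries the negative formal charge, and N6 carries the positive one along with a methylene that leads to the methyl ester. The alkene is `C/[CH:5]=[CH:4]\C(F)(F)F`. C5 bears a methyl group, C4 bears a trifluoromethyl group, and the two groups stand cis on the double bond.

Each end of the dipole must find a carbon of the alkene, and there are two ways to pair them. With the methyl-bearing carbon at carbon, C8-C5 and O7-C4 form, as in `COC(=O)C[N+:6](=[CH2:8])[O-:7].C/[CH:5]=[CH:4]\C(F)(F)F>>COC(=O)C[N:6]1[CH2:8][C@@H:5](C)[C@@H:4](C(F)(F)F)[O:7]1`. With the methyl-bearing carbon at oxygen, C8-C4 and O7-C5 form, as in `COC(=O)C[N+:6](=[CH2:8])[O-:7].C/[CH:5]=[CH:4]\C(F)(F)F>>COC(=O)C[N:6]1[CH2:8][C@@H:4](C(F)(F)F)[C@@H:5](C)[O:7]1`. In all of these, C8-N6 drops to a single bond and C5-C4 drops to a single bond. Each product is a ring of five atoms: N6, C8, O7, C4 and C5, with N6 bonded to O7. Each pairing comes in an endo and an exo form, named by the methyl group, and that makes four paths.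

What could one say from the structures alone? The forecaster reasoned that the trifluoromethyl group would polarise the double bond and leave the larger frontier coefficient at C5. It expected C8 to go to C5 and O7 to go to C4. The forecaster judged that the endo approach would press both alkene groups against the nitrogen and its ester-bearing methylene, and that the exo approach would keep them away. The forecaster expected that both exo paths would sit below both endo paths, and that the methyl-bearing carbon at carbon path would be the lower one in each pair.

Unless something else is named, an energy here is an electronic energy at ωB97M-V/def2-TZVP on geometries from B3LYP-D3(BJ)/def2-SVP in the gas phase and a barrier is counted from the separated molecules. Concerning the order of the four paths, the blind forecast that the barriers would rise in the order the exo methyl-bearing carbon at carbon path, the exo methyl-bearing carbon at oxygen path, the endo methyl-bearing carbon at carbon path and the endo methyl-bearing carbon at oxygen path does not hold: in rising order of the barrier in electronic energy above the separated molecules at ωB97M-V/def2-TZVP//B3LYP-D3(BJ)/def2-SVP in the gas phase: the exo methyl-bearing carbon at oxygen path, 7.2 kcal/mol, and the endo methyl-bearing carbon at oxygen path, 7.9 kcal/mol, about the same; the exo methyl-bearing carbon at carbon path, 10.9 kcal/mol, and the endo methyl-bearing carbon at carbon path, 11.5 kcal/mol, about the same.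

Take the two paths with the methyl-bearing carbon at oxygen. In the calculation, the barrier in electronic energy above the separated molecules at ωB97M-V/def2-TZVP//B3LYP-D3(BJ)/def2-SVP in the gas phase of the endo methyl-bearing carbon at oxygen path and that of the exo methyl-bearing carbon at oxygen path lie 0.7 kcal/mol apart, which counts as about the same. The exo methyl-bearing carbon at oxygen path and the endo methyl-bearing carbon at oxygen path lie too close to name a winner. Between the two exo paths, the barrier in electronic energy above the separated molecules at ωB97M-V/def2-TZVP//B3LYP-D3(BJ)/def2-SVP in the gas phase of the exo methyl-bearing carbon at oxygen path lies 3.7 kcal/mol below that of the exo methyl-bearing carbon at carbon path. The series as a whole covers a range of 4.3 kcal/mol between the lowest and the highest value of the barrier in electronic energy above the separated molecules at ωB97M-V/def2-TZVP//B3LYP-D3(BJ)/def2-SVP in the gas phase in the series.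

What do the transition states look like? Charges are IAO charges and bond orders are Wiberg bond orders in the IAO basis, at B3LYP-D3(BJ)/def2-SVP. The transition state is early in all four paths. Bond by bond, the two forming bonds have made 37% of their change in bond order on average at the transition state of the exo methyl-bearing carbon at carbon path, and the two forming bonds have made 37% of their change in bond order on average at the transition state of the endo methyl-bearing carbon at carbon path. Turning to oxygen, the two forming bonds have made 35% of their change in bond order on average at the transition state of the exo methyl-bearing carbon at oxygen path, and the two forming bonds have made 37% of their change in bond order on average at the transition state of the endo methyl-bearing carbon at oxygen path.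

How evenly do the two new bonds share the change? In rising order of the synchronicity at the transition state: the endo methyl-bearing carbon at carbon path, 0.87, and the exo methyl-bearing carbon at carbon path, 0.88, about the same; the endo methyl-bearing carbon at oxygen path, 0.97, and the exo methyl-bearing carbon at oxygen path, 0.99, about the same. C8-C4 and O7-C5 are about equally far along at the transition state of the exo methyl-bearing carbon at oxygen path. Likewise, at the transition state of the endo methyl-bearing carbon at oxygen path, O7-C5 and C8-C4 are about equally far along.

Now to the alkene carbons. The calculation has C5 with a charge of -0.14 e at the transition state of the exo methyl-bearing carbon at carbon path and C4 with a charge of -0.16 e. Beside these stand C4 with a charge of -0.26 e at the transition state of the exo methyl-bearing carbon at oxygen path and C5 with a charge of -0.03 e.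

Now the reaction energies. In rising order of the reaction energy in electronic energy between the separate, relaxed molecules of the two sides at ωB97M-V/def2-TZVP//B3LYP-D3(BJ)/def2-SVP in the gas phase: the endo methyl-bearing carbon at oxygen path, -40.1 kcal/mol, and the exo methyl-bearing carbon at oxygen path, -40.1 kcal/mol, about the same; the endo methyl-bearing carbon at carbon path, -37.7 kcal/mol, and the exo methyl-bearing carbon at carbon path, -37.7 kcal/mol, about the same.

Does the reaction energy go along with the barrier here? Among the four paths, in every pair that differs in both, the lower barrier in electronic energy above the separated molecules at ωB97M-V/def2-TZVP//B3LYP-D3(BJ)/def2-SVP in the gas phase goes with the lower reaction energy between the separate, relaxed molecules of the two sides.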